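`CC1(C)[C:7](=O)[C:9]1(C)/[N:3]=[N:5]/C`

Notes to self, reading the drawing before anything else. C9 is a ring carbon with a methyl group and the azo group on it, attached through N3. N5 is the far azo nitrogen and carries a methyl group of its own. C7 is the carbonyl carbon, next to C9 in the ring. The third ring atom is bonded to both C7 and C9 and carries two methyl groups.

The reaction as drawn: `CC1(C)[C:7](=O)[C:9]1(C)/[N:3]=[N:5]/C>>CC1(C)[C:7](=O)[N:5](C)[N:3]=[C:9]1C`.

Counting atoms: a three-membered ring on the left, a five-membered ring on the right. The new ring runs through C7, N5, N3, C9 and the dimethyl carbon. The carbonyl oxygen stays on C7, and the methyl groups on N5 and C9 stay on those atoms. Going round from N5 to C7 in the reactant passes N3 and C9. Of the bonds, N5-C7 forms and C7-C9 breaks. C9-N3 rises to a double bond and N5-N3 drops to a single bond. The double bond of the azo group thus moves over by one position.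

What should happen first? From the structures one would expect the weak, bent bonds of the three-membered ring to be where the step starts. The forecaster reasoned that C7-C9 would stretch toward an open form with positive character on C9. It expected N3 and N5 to share that positive character, and that sharing would make the ring opening the first event. The forecaster argued that N5 could swing in to C7 only once C9 had pulled away. So C7-C9 should change first and N5-C7 should close subsequently, in a second phase past the saddle; the forecaster concluded that the path would run in two stages. For the height, the forecaster thought the opening of the ring and the stabilised centre on C9 would keep the cost down. It reasoned that a covalent bond would still have to be almost cleaved before the new bond paid anything back. From that balance the forecaster guessed a value for the barrier. It expected a central transition state, midway in geometry.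

Now the path itself. Barriers are counted from the minimum at the reactant end of the path; unless something else is named they are given in electronic energy, in the gas phase, at B3LYP-D3(BJ)/def2-SVP. Bond orders are Wiberg bond orders in the IAO basis and charges are IAO charges.

Where on the path does the highest point sit? The transition state comes at 23% of the stretch of the path in which the bonds change. Look there at the contact between N5 and C7 and at the old ring bond C7-C9. 23% into the stretch of the path in which the bonds change, the electronic energy at B3LYP-D3(BJ)/def2-SVP in the gas phase stands at 15.0 kcal/mol above the minimum at the reactant end of the path; N5-C7 is 2.32 Å long (bond order 0.22), C7-C9 is 1.89 Å long (0.43). The climb to this saddle is a 15.0 kcal/mol barrier in electronic energy above the minimum at the reactant end of the path at B3LYP-D3(BJ)/def2-SVP in the gas phase. A second level gives an 18.4 kcal/mol barrier in electronic energy above the minimum at the reactant end of the path at ωB97M-V/def2-TZVP//B3LYP-D3(BJ)/def2-SVP in the gas phase. On the height, the blind forecast of 22.0 kcal/mol for the barrier in electronic energy above the minimum at the reactant end of the path at B3LYP-D3(BJ)/def2-SVP in the gas phase was 7.0 kcal/mol too high. As for where the saddle falls, the blind forecast that the transition state would be central does not hold: judged by how far the bond changes have come, the transition state is early.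

Do the two bonds move together or one after the other? C7-C9 is half changed at 22% of the stretch of the path in which the bonds change, and N5-C7 is half changed at 52% of that stretch. The blind forecast that C7-C9 would change before N5-C7 along the path holds: along the path C7-C9 changes before N5-C7.

Next stop is the close of the stretch, with the same two bonds to look at: N5-C7 and C7-C9. 100% into the stretch of the path in which the bonds change, the electronic energy at B3LYP-D3(BJ)/def2-SVP in the gas phase stands at 43.4 kcal/mol below the minimum at the reactant end of the path; N5-C7 is 1.42 Å long (bond order 1.05), C7-C9 is 2.25 Å long (0.01). At 100% of that stretch the path is not yet at its end: the energy there lies 25.2 kcal/mol above the minimum at the product end of the path. For the step as a whole, the calculation has a -68.6 kcal/mol reaction energy in electronic energy between the minima at the two ends of the path at B3LYP-D3(BJ)/def2-SVP in the gas phase.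

How many stages does the path have? The blind forecast that the path would run in two stages does not hold: the path has a single stage.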